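Before trusting any number, look at what is drawn. Start from the reaction as drawn: `[CH2:4]=[S+:8][O-:1].C=CC(=O)[CH:2]=[CH2:3]>>C=CC(=O)[C@@H:2]1[CH2:4][S:8][O:1][CH2:3]1`. The carbonyl group sits directly on C2, while C3, at the other end of that double bond, carries hydrogens alone. Beyond the carbonyl group lies a second carbon-carbon double bond, and it is drawn unchanged on both sides of the arrow. In the other partner, C4 is a methylene end joined to S8, and S8 carries O1, with a formal positive charge on S8 and a formal negative charge on O1. C4-C2 forms and O1-C3 forms, which closes a five-membered ring of C2, C4, S8, O1 and C3. C4-S8 drops to a single bond. C2-C3 drops to a single bond.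

As drawn, from left to right, this step is a 1,3-dipolar cycloaddition of a sulfine (a thiocarbonyl oxide) to an alkene.

The saddle point in this calculation is exo, with the carbonyl group s-cis to the reacting C2-C3 double bond, and its reacting atoms form a ring of five atoms. What has to be known about it? How high is it? Above which starting point is that height counted? And does the height stay put when the energy is taken at another level on the same geometries?

One convention comes ahead of any number: unless something else is named, an energy here is an electronic energy at ωB97M-V/def2-TZVP on geometries from B3LYP-D3(BJ)/def2-SVP in the gas phase, and a barrier is counted from the separated molecules. How high is the saddle point, then? The calculation gives a barrier of 17.0 kcal/mol in electronic energy above the separated molecules at ωB97M-V/def2-TZVP//B3LYP-D3(BJ)/def2-SVP in the gas phase.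

Can the count begin somewhere else? The same saddle point also has a barrier of 22.4 kcal/mol in electronic energy above the complex of the two partners at ωB97M-V/def2-TZVP//B3LYP-D3(BJ)/def2-SVP in the gas phase.

How far apart do the two starting points lie on the level of the geometries themselves? Counted from the complex of the two partners the barrier in electronic energy at B3LYP-D3(BJ)/def2-SVP in the gas phase is 9.3 kcal/mol higher than counted from the separated molecules. Keep basis-set superposition in mind: with a double-zeta basis, partners that sit close use each other's basis functions, so the complex and the saddle point both come out a few kcal/mol too low relative to the separated molecules.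

A sceptic still has to ask about the level. Keep the geometries fixed and change the energy evaluation alone: what comes out? With the saddle point and the minima on both sides kept as optimised at B3LYP-D3(BJ)/def2-SVP, the barrier in electronic energy above the separated molecules in the gas phase comes to 6.1 kcal/mol at B3LYP-D3(BJ)/def2-SVP, 13.5 kcal/mol at B3LYP/6-31G(d), 6.4 kcal/mol at B3LYP-D3(BJ)/6-31G(d), 8.8 kcal/mol at M06-2X/6-31G(d) and 17.0 kcal/mol at ωB97M-V/def2-TZVP.

Each entry can now be held against the geometry's own level, one change at a time. For the first comparison, in electronic energy in the gas phase, the change from B3LYP-D3(BJ)/def2-SVP to B3LYP/6-31G(d)//B3LYP-D3(BJ)/def2-SVP raises the barrier, counted from the separated molecules, by 7.4 kcal/mol. Next, in electronic energy in the gas phase, the change from B3LYP-D3(BJ)/def2-SVP to B3LYP-D3(BJ)/6-31G(d)//B3LYP-D3(BJ)/def2-SVP moves the barrier, counted from the separated molecules, by 0.3 kcal/mol, which counts as about the same. And for the third, in electronic energy in the gas phase, the change from B3LYP-D3(BJ)/def2-SVP to M06-2X/6-31G(d)//B3LYP-D3(BJ)/def2-SVP raises the barrier, counted from the separated molecules, by 2.7 kcal/mol.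

Where does the step lead? The step has a -28.7 kcal/mol reaction energy in electronic energy between the minima at the two ends of the path at ωB97M-V/def2-TZVP//B3LYP-D3(BJ)/def2-SVP in the gas phase. The path shows a -32.7 kcal/mol reaction energy in electronic energy between the minima at the two ends of the path at B3LYP-D3(BJ)/def2-SVP in the gas phase.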